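Both paths begin from the same two molecules, the azide `COC(=O)[N:2]=[N+:9]=[N-:6]` and the terminal alkyne `C1COC(C[C:1]#[CH:5])O1`, and both end in a five-membered ring of three nitrogens and two carbons. In the azide, N2 carries the methoxycarbonyl group, N9 is the middle nitrogen and N6 is the terminal nitrogen. In the alkyne, C1 carries the methylene link to the dioxolane ring and C5 carries the hydrogen. Each path joins the two ends of the azide chain to the two carbons of the triple bond, and N9 stays bonded to both of its neighbours.

The fork lies in which nitrogen meets which carbon. One path, named substituted carbon at substituted nitrogen, is drawn as `COC(=O)[N:2]=[N+:9]=[N-:6].C1COC(C[C:1]#[CH:5])O1>>COC(=O)[n:2]1[n:9][n:6][cH:5][c:1]1CC1OCCO1`. Along it, N2-C1 and N6-C5 form, and the ring of `COC(=O)n1nncc1CC1OCCO1` has the carbon with the methylene link next to the nitrogen with the methoxycarbonyl group. The other path, named substituted carbon at terminal nitrogen, is drawn as `COC(=O)[N:2]=[N+:9]=[N-:6].C1COC(C[C:1]#[CH:5])O1>>COC(=O)[n:2]1[n:9][n:6][c:1](CC2OCCO2)[cH:5]1`. Along this one, N2-C5 and N6-C1 form, and in `COC(=O)[n:2]1[cH:5][c:1](CC2OCCO2)[n:6][n:9]1` the carbon with the hydrogen stands next to N2. Which pairing comes to the lower barrier, and by how much? How evenly have the two forming bonds come along at each transition state? How is charge spread over the two alkyne carbons in each? And do the two products differ in energy?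

The setting, unless another is named: electronic energy, ωB97M-V/def2-TZVP//B3LYP-D3(BJ)/def2-SVP, the gas phase, with a barrier measured from the separated molecules. Charges are IAO charges and bond orders are Wiberg bond orders in the IAO basis, at B3LYP-D3(BJ)/def2-SVP. On both paths, the computed bond orders of N9-N6 and C1-C5 go down from one end of the path to the other. Where does each saddle point stand along its path? The transition state is early in both paths.

Both paths start from the same pair of molecules, and their barriers stand side by side. In the calculation, going from the substituted carbon at substituted nitrogen path to the substituted carbon at terminal nitrogen path raises the barrier in electronic energy above the separated molecules at ωB97M-V/def2-TZVP//B3LYP-D3(BJ)/def2-SVP in the gas phase by 1.9 kcal/mol, from 19.1 kcal/mol to 21.0 kcal/mol. The substituted carbon at substituted nitrogen path is favoured over the substituted carbon at terminal nitrogen path, of the paths computed. For the two triazole products, the reaction energy in electronic energy between the separate, relaxed molecules of the two sides at ωB97M-V/def2-TZVP//B3LYP-D3(BJ)/def2-SVP in the gas phase on the substituted carbon at substituted nitrogen path, -67.9 kcal/mol, and that on the substituted carbon at terminal nitrogen path, -68.6 kcal/mol, are about the same.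

The transition states come next. The two paths are about the same in the mean share of their change in bond order that the two forming bonds have made, the charge on N2 and the charge on N6, all at the transition state. As for the balance between the two forming bonds, the synchronicity at the transition state of the substituted carbon at terminal nitrogen path, 0.96, is larger than that at the transition state of the substituted carbon at substituted nitrogen path, 0.87. Looking at the terminal-nitrogen pairing alone, N6-C1 and N2-C5 are about equally far along at the transition state of the substituted carbon at terminal nitrogen path.

Charge on the two alkyne carbons is the remaining contrast between the saddle points. The calculation places 0.04 e on C1 at the transition state of the substituted carbon at substituted nitrogen path and -0.23 e on C5. Beside these stand -0.03 e on C1 at the transition state of the substituted carbon at terminal nitrogen path and -0.17 e on C5.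

A final pair of numbers comes from the method used for the geometries: the barrier in electronic energy above the separated molecules at B3LYP-D3(BJ)/def2-SVP in the gas phase on the substituted carbon at terminal nitrogen path, 14.4 kcal/mol, is higher than that on the substituted carbon at substituted nitrogen path, 10.8 kcal/mol.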